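`C[Si](C)(C)[C:5]1=[CH:9][C@@H:3](C)[S:2](=O)(=O)[CH2:6]1>>C[Si](C)(C)[C:5](/[CH:9]=[CH:3]/C)=[CH2:6].O=[S:2]=O`

`CC(=O)OC[C:5]1=[CH:9][C@H:3](C)[S:2](=O)(=O)[CH2:6]1>>CC(=O)OC[C:5](/[CH:9]=[CH:3]/C)=[CH2:6].O=[S:2]=O`

As drawn, from left to right, either reaction is a cheletropic loss of sulfur dioxide from a 3-sulfolene to a diene.

The two structures differ at one position, the group on C5: in the trimethylsilyl member a silicon atom bearing three methyl groups is bonded directly to C5, and in the acetoxymethyl member a methylene carbon bonded to C5 carries the acetate oxygen. Each reactant is a five-membered cyclic sulfone with one carbon-carbon double bond in the ring. The ring runs S2, C3, C9, C5, C6 and back to S2; S2 bears two oxygen atoms, C3 a methyl group, and the double bond joins C5 and C9. In both members C3-S2 and C6-S2 break, and no bond forms between atoms that were apart. In the carbon chain, C3-C9 rises to a double bond, C5-C6 rises to a double bond, and C9-C5 drops to a single bond. The changed group sits on an atom whose two ring bonds, C5-C6 and C9-C5, both change in this way, and C5 is directly bonded to C6, one of the two carbons that lose their bond to S2. S2 leaves with its two oxygen atoms as sulfur dioxide. The other product is an open-chain diene, with C6, C5, C9 and C3 in a row, a methylene end at C6, the methyl group on C3, a C3-C9 double bond drawn trans, and the varied group on C5, an inner carbon of the diene.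

Each structure is the one optimised at B3LYP-D3(BJ)/def2-SVP, whatever the level of its energy; every barrier below is an electronic energy in the gas phase; gaps of 1.0 kcal/mol or less are left uncalled; for either member a barrier is the height above the reactant at its lowest located minimum. At B3LYP-D3(BJ)/def2-SVP the calculation gives 18.8 kcal/mol for the trimethylsilyl member and 16.2 kcal/mol for the acetoxymethyl member; the gap is 2.6 kcal/mol, and the lower barrier is the acetoxymethyl member's. At ωB97M-V/def2-TZVP one finds a barrier of 33.2 kcal/mol for the trimethylsilyl member and of 30.7 kcal/mol for the acetoxymethyl member; the gap is 2.5 kcal/mol, and the lower barrier is the acetoxymethyl member's. Going from B3LYP-D3(BJ)/def2-SVP to ωB97M-V/def2-TZVP, the barrier of the trimethylsilyl member moves by +14.4 kcal/mol, that of the acetoxymethyl member by +14.5 kcal/mol; the gap, the acetoxymethyl member's barrier less the trimethylsilyl member's, goes from -2.6 kcal/mol to -2.5 kcal/mol: a move of 0.1 kcal/mol. With 397 pairs of 293 reactions of this class counted, the sizes of the moves have these medians: 13.9 kcal/mol for a barrier, 0.6 kcal/mol for a gap; for eight of ten gaps the move is 1.1 kcal/mol or less; the order that is called at B3LYP-D3(BJ)/def2-SVP, in 225 pairs, stands at ωB97M-V/def2-TZVP in 188, is turned round in none and is too close to call in 37; this pair is among those counted. When a further pair of the class is taken up, the gap at B3LYP-D3(BJ)/def2-SVP stands for the gap at ωB97M-V/def2-TZVP, give or take 1.1 kcal/mol in eight cases of ten; a single barrier is another matter: its median move, 13.9 kcal/mol, is at least twice the gap's, 0.6 kcal/mol; what is counted is what the change of level does to a pair's gap, not the error of either level. This pair's own move of the gap, 0.1 kcal/mol, lies within the 1.1 kcal/mol that covers eight cases of ten; the order of the two holds, with the acetoxymethyl member the lower at B3LYP-D3(BJ)/def2-SVP as at ωB97M-V/def2-TZVP.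

How often such an estimate holds was counted on some computed cases of the class; for further cases it may hold less often.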